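Let us put the step on the board and look at it for a while: `C(N[C@H:8](C(C)C)C(N)=O)(=O)c1c2cccnc2n(c1)CCCC.c1cc2C([N:2](C(c2cc1)=O)[O:6])=O>>c12c(nccc2)n(cc1C(=O)N[C:8](C(=O)N)C(C)C)CCCC.[N:2]1([OH:6])C(c2ccccc2C1=O)=O`.

The forecaster thought at once that the electrophilic oxygen radical of the phthalimide oxyl should take H8 from C8, giving the hydroxy imide and a carbon radical. The forecaster was shown the structures, the bonds that change, the method and the questions, and no number. The forecaster reasoned that the acylamino nitrogen on C8 would donate and the primary carboxamide carbonyl would accept. That pairing should stabilise the carbon radical, and the C8-H8 bond should be fairly weak for a saturated carbon. The isopropyl group might add slight help, but it should also work against the planar arrangement that full delocalisation would need. It could also hinder the approach of the oxyl. The forecaster thought that C8-H8 might align poorly with the neighbouring pi systems, so that part of the stabilisation would be out of reach at the saddle point. An electrophilic abstractor should suit the donor character of the acylamino group, while the neighbouring carbonyls should weaken that polar match. The forecaster assumed that the partners would be bound to each other through their amide hydrogens and carbonyl oxygens. Part of that binding would have to be given up at the transition state, and that loss should add to the barrier. From all this the forecaster concluded on one figure for the barrier. It pictured a nearly central transition state, and it reasoned that the forming oxygen-hydrogen bond would be the shorter of the two because that kind of bond would be intrinsically shorter. It then guessed one length for C8-H8 and one for H8-O6 in the transition state.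

We turn now to the calculation. The drawing shows a hydrogen atom transfer to the phthalimide N-oxyl radical. The neural network potential OrbMol v2 gave both energies and geometries. The potential was fitted to ωB97M-V with def2-TZVPD. A small network taught on like steps at the potential's target DFT level adjusted the electronic energies and left the geometries unchanged. From here on, barriers count from the two partners' complex, in gas-phase electronic energy.

Set the two sides of the board against each other and we have a 12.0 kcal/mol reaction energy, between the two end minima, with the products together as one complex. How high does the barrier lie? The height of the step comes out as a 20.1 kcal/mol barrier. The blind guess of 13.0 kcal/mol for the barrier proved 7.1 kcal/mol too low. The start is one located arrangement of the partners, in one conformer, which need not be the lowest.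

Now the geometry. The nitrogen-oxygen bond of the oxyl deserves a look, and the optimised structures give N2-O6 at 1.25 Å at the reactant end, N2-O6 measuring 1.32 Å in the transition structure and N2-O6 measuring 1.36 Å at the end of the path.

Now the bond that breaks. The calculation finds C8-H8 measuring 1.09 Å at the path's reactant end and C8-H8 measuring 1.29 Å at the saddle point. The forecast of 1.30 Å for C8-H8 lay 0.01 Å too long. On the oxygen side we read H8-O6 measuring 0.99 Å at the path's end and H8-O6 measuring 1.26 Å at the saddle. The guess of 1.22 Å for H8-O6 turned out 0.04 Å too short. Electronic energies include no zero-point energy, and a hydrogen moves in this step.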